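I start from what is drawn. The reactant is `O=[CH:7][CH2:1][CH2:8][OH:6]`. C7 is an aldehyde carbon: it carries the carbonyl oxygen, H7 and the methylene C1. C1 is joined to a second methylene, C8. C8 bears the hydroxyl oxygen O6, and O6 carries H6. An aldehyde group sits at one end of the chain, a hydroxyl group at the other, with two methylene carbons between them.

The products are three: `[CH2:1]=[C:7]=O`, `[H][H]` and `[CH2:8]=[O:6]`. I read off which bonds have to go. C7-H7 breaks. O6-H6 breaks. C8-C1 breaks, and that splits the chain. One new bond appears: H6-H7 forms, and the two hydrogens leave as a pair. What remains has to close its valences. C1-C7 rises to a double bond. O6-C8 rises to a double bond.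

I count the reacting atoms: H7, C7, C1, C8, O6, H6. At the saddle point these form a ring of six atoms. Three bonds are given up and one is made in the same step.

Now I need an energy, and I need to fix how it is counted. For everything below, barriers are counted from the minimum at the reactant end of the path; unless something else is named they are given in electronic energy, in the gas phase, at B3LYP-D3(BJ)/def2-SVP. The saddle point and the minima on both sides were optimised there; the other levels are single points on those geometries.

How high is the climb at the geometry's own level? The calculation gives a barrier of 76.1 kcal/mol in electronic energy above the minimum at the reactant end of the path at B3LYP-D3(BJ)/def2-SVP in the gas phase. Where do the fragments end up? The calculation gives a reaction energy of 45.2 kcal/mol in electronic energy between the minima at the two ends of the path at B3LYP-D3(BJ)/def2-SVP in the gas phase.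

What does the number do when the level changes? I keep the functional and the basis set and take away the dispersion term. That leaves a barrier of 77.6 kcal/mol in electronic energy above the minimum at the reactant end of the path at B3LYP/def2-SVP//B3LYP-D3(BJ)/def2-SVP in the gas phase. Put as a difference, at B3LYP-D3(BJ)/def2-SVP, in electronic energy, the D3(BJ) dispersion term lowers the barrier, counted from the minimum at the reactant end of the path, by 1.5 kcal/mol. For the same level the calculation gives a reaction energy of 44.1 kcal/mol in electronic energy between the minima at the two ends of the path at B3LYP/def2-SVP//B3LYP-D3(BJ)/def2-SVP in the gas phase.

Next I change functional and basis set in one move. The calculation gives a barrier of 85.2 kcal/mol in electronic energy above the minimum at the reactant end of the path at ωB97M-V/def2-TZVP//B3LYP-D3(BJ)/def2-SVP in the gas phase. Beside it stands a reaction energy of 46.7 kcal/mol in electronic energy between the minima at the two ends of the path at ωB97M-V/def2-TZVP//B3LYP-D3(BJ)/def2-SVP in the gas phase. How does that barrier stand against the geometry's own level? According to the calculation, going from B3LYP-D3(BJ)/def2-SVP to ωB97M-V/def2-TZVP//B3LYP-D3(BJ)/def2-SVP, in electronic energy in the gas phase, raises the barrier, counted from the minimum at the reactant end of the path, by 9.1 kcal/mol.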